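`COC(=O)[N-:8][N+:1](C)=[CH2:4].CO[CH:5]=[CH2:6]>>COC(=O)[N:8]1[N:1](C)[CH2:4][C@H:5](OC)[CH2:6]1`

`COC(=O)[N-:8][N+:1](C)=[CH2:4].C[CH:5]=[CH2:6]>>COC(=O)[N:8]1[N:1](C)[CH2:4][C@@H:5](C)[CH2:6]1`

As drawn, from left to right, either reaction is a 1,3-dipolar cycloaddition of an azomethine imine to an alkene.

One group differs between the two drawings: C5 of the alkene carries a methoxy group in the methoxy member and a methyl group in the methyl member, and everything else is identical. That group sits directly on a reacting atom: C5 is one end of a new bond. The azomethine imine is the same molecule in both reactions, a three-atom unit of C4, N1 and N8. N1 carries a positive formal charge, a methyl group and a double bond to the methylene carbon C4; N8, bonded to N1, carries a negative formal charge and an ester group. In the alkene partner, C5 is doubly bonded to C6, and C6 is a bare methylene end. In both reactions two bonds form, C4-C5 and N8-C6, joining the ends of the azomethine imine to the two alkene carbons. No bond is drawn as breaking outright: C4-N1 drops to a single bond, and so does C5-C6. The nitrogen-nitrogen bond stays in place. Each product is a neutral five-membered ring of N8, N1, C4, C5 and C6, with both formal charges gone. N1 keeps its methyl group and N8 its ester group, and C5, now a stereocentre drawn with one configuration, keeps the methoxy group in the methoxy member's product and the methyl group in the methyl member's.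

Either member's barrier starts from the separated molecules; no lower barrier is named where the two lie within 1.0 kcal/mol; one set of geometries, from B3LYP-D3(BJ)/def2-SVP, serves both kinds of energy, and the harmonic frequencies come from there too; the level and the medium stay the same throughout: B3LYP-D3(BJ)/def2-SVP, in the gas phase; a free energy here means 298.15 K and an ideal gas at 1 atm for every molecule; at the saddle point the two molecules move as one: of two molecules' translation and rotation only one molecule's is left, and the free energy counts that loss where the electronic energy does not. For the methoxy member the barrier in electronic energy is 7.0 kcal/mol, for the methyl member it is 2.6 kcal/mol: the methyl member has the lower barrier, by 4.4 kcal/mol. The barriers in free energy are 21.1 kcal/mol for the methoxy member and 16.9 kcal/mol for the methyl member; between the two lies a gap of 4.2 kcal/mol, the methyl member being the lower. The barriers move by +14.1 kcal/mol for the methoxy member and by +14.3 kcal/mol for the methyl member between electronic energy and free energy; the methyl member's barrier less the methoxy member's makes a gap of -4.4 kcal/mol before the change and of -4.2 kcal/mol after, a move of 0.2 kcal/mol. Across 94 counted pairs of 113 reactions in this class, a barrier's move has a median size of 15.2 kcal/mol, a gap's move one of 0.5 kcal/mol, and eight of ten gaps move by no more than 1.0 kcal/mol; taken over the 63 pairs whose gap is called in electronic energy: the same order in free energy in 57, the other order in none, too close to call in 6; the class's count takes in this pair too. Turning to a further pair of the class, the gap in electronic energy carries over to free energy as it is, within 1.0 kcal/mol in eight cases of ten; a barrier by itself moves by 15.2 kcal/mol in the median, at least twice as far as a gap (0.5 kcal/mol); the 1.0 kcal/mol comes from the spread of the gaps' moves and says nothing of the error of the harmonic treatment. With 0.2 kcal/mol, the move of this pair's gap lies within the allowance of 1.0 kcal/mol; the methyl member has the lower barrier in electronic energy and in free energy alike: the order holds.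

How often such an estimate holds was counted on some computed cases of the class; for further cases it may hold less often.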